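What does the drawing settle before anything is computed? Take the reaction as drawn: `COC(=O)[CH:8]=[N+:2]=[N-:4].COC[C:9]#[C:7]C>>COC[C:9]1=[C:7](C)[C@@H:8](C(=O)OC)[N:2]=[N:4]1`. In `COC(=O)[CH:8]=[N+:2]=[N-:4]` the carbon C8 carries one hydrogen and the ester group and is double-bonded to N2, which bears the formal positive charge. The terminal nitrogen N4 bears the formal negative charge. In `COC[C:9]#[C:7]C` the triple bond joins C7 and C9. C7 carries a methyl group, and C9 carries a methoxymethyl group. The two ends of the triple bond differ in those groups, so the two molecules can meet in two ways.

Each way makes two new bonds. On path 1, C8-C7 forms and N4-C9 forms, and the result is `COC[C:9]1=[C:7](C)[C@@H:8](C(=O)OC)[N:2]=[N:4]1`, with the ester-bearing carbon bonded to the methyl-bearing C7. On path 2, C8-C9 forms and N4-C7 forms, and the result is `COC[C:9]1=[C:7](C)[N:4]=[N:2][C@@H:8]1C(=O)OC`, with the ester-bearing carbon bonded to C9. Each product holds a ring of five atoms, two of them nitrogen. In both products C8-N2 drops to a single bond and C7-C9 is drawn double.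

The drawing stops there, and three things have to be known. How far have the new bonds come at each transition state? How high is each barrier? Does anything at the two transition states tell them apart?

Two definitions come ahead of any answer: by bond order is meant the Wiberg bond order in the IAO basis, by charge the IAO charge, at B3LYP-D3(BJ)/def2-SVP. Each transition state holds a ring of five reacting atoms and has the ester carbonyl group s-trans to the reacting C8-N2 double bond. The distances are the plainest thing to check. The optimised structure has C8-C7 at 2.26 Å and N4-C9 at 2.22 Å at the transition state of path 1. Its rival has C8-C9 at 2.27 Å and N4-C7 at 2.22 Å at the transition state of path 2.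

A height needs an energy, and an energy needs a convention. Here the level is ωB97M-V/def2-TZVP//B3LYP-D3(BJ)/def2-SVP in the gas phase, energies are told in electronic energy and a barrier is measured from the separated molecules, save where something else is named. With that fixed, how high are the two barriers? The barrier in electronic energy above the separated molecules at ωB97M-V/def2-TZVP//B3LYP-D3(BJ)/def2-SVP in the gas phase on path 1, 19.6 kcal/mol, and that on path 2, 19.8 kcal/mol, are about the same. How wide is the gap between them? The barrier in electronic energy above the separated molecules at ωB97M-V/def2-TZVP//B3LYP-D3(BJ)/def2-SVP in the gas phase of path 2 and that of path 1 lie 0.2 kcal/mol apart, which counts as about the same. What verdict can stand on that gap? Path 1 and path 2 lie too close to name a winner.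

A careful reader also wants the other end of each path, the finished ring against the two starting molecules. Path 1 has a reaction energy of -49.2 kcal/mol in electronic energy between the separate, relaxed molecules of the two sides at ωB97M-V/def2-TZVP//B3LYP-D3(BJ)/def2-SVP in the gas phase on path 1. Path 2 has a reaction energy of -50.2 kcal/mol in electronic energy between the separate, relaxed molecules of the two sides at ωB97M-V/def2-TZVP//B3LYP-D3(BJ)/def2-SVP in the gas phase on path 2.

Now the transition states themselves, one question at a time. Where on the way from the starting molecules to the ring do they stand? The transition state is early in both paths. Do the two new bonds of path 2 stand level with each other? At the transition state of path 2, C8-C9 and N4-C7 are about equally far along. And the charges on the atoms of the starting dipole? The two paths are about the same in the charge on C8 and the charge on N4, all at the transition state. That leaves the two carbons of the triple bond, which have to be read atom by atom. The calculation has C7 with a charge of -0.05 e at the transition state of path 1 and C9 with a charge of -0.10 e. Across the fork it has C9 with a charge of -0.10 e at the transition state of path 2 and C7 with a charge of -0.05 e.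

One check remains, with the method that built the geometries. What barriers does it give? The barrier in electronic energy above the separated molecules at B3LYP-D3(BJ)/def2-SVP in the gas phase on path 1, 15.3 kcal/mol, and that on path 2, 15.5 kcal/mol, are about the same.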